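`C[c:4]1[n:11][n:10][cH:7][n:9][n:8]1.C[C:5](C)=[CH2:2]>>C[C@:4]12[N:11]=[N:10][C@H:7]([N:9]=[N:8]1)[CH2:2][C:5]2(C)C`

`C[c:4]1[n:11][n:10][cH:7][n:9][n:8]1.CC(C)[C:5](C)=[CH2:2]>>CC(C)[C@@:5]1(C)[C@@:4]2(C)[N:11]=[N:10][C@H:7]([N:9]=[N:8]2)[CH2:2]1`

Taken from left to right as drawn, each of the two reactions is a Diels-Alder reaction of an azine with an alkene or allene.

Note to self: the single change between the two structures is one group on C5, a methyl group in the methyl member and an isopropyl group in the isopropyl member. The left-hand side of each reaction holds two molecules. One is the same in both members: a six-membered ring of C4, N8, N9, C7, N10 and N11, with a methyl group on C4 and a hydrogen on C7. The other is an alkene with its double bond between C5 and C2. C2 is a methylene end; C5 carries two methyl groups in the methyl member, and a methyl and an isopropyl group in the isopropyl member. The right-hand side is one bicyclic molecule, with C4 and C7 joined by three two-atom bridges: N8-N9, N11-N10 and C5-C2. Same bond changes in both members. New bonds: C4-C5 and C7-C2. C5-C2 drops to a single bond, and so do C4-N8, C4-N11, N9-C7 and N10-C7. N8-N9 and N11-N10 each rise to a double bond. No atom pair loses its bond outright. The changed group sits directly on C5 on each side, so it stands on an atom whose bonds change.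

For both members the reaction energy is taken between the separate, relaxed molecules of the two sides, right-hand side less left-hand side; in the solvent model no structure is relaxed again: reactants and products stand as optimised in the gas phase; which member has the lower, that is the more negative, reaction energy is said only for differences above 1.0 kcal/mol; only the medium changes; the reaction energies stay electronic and at B3LYP-D3(BJ)/def2-SVP. In the gas phase the methyl member shows a reaction energy of -19.8 kcal/mol, the isopropyl member one of -17.8 kcal/mol; the two differ by 2.0 kcal/mol, with the methyl member the lower. In a conductor-like polarizable continuum model of acetonitrile, -19.3 kcal/mol is computed as the reaction energy of the methyl member, -17.1 kcal/mol as that of the isopropyl member; the two differ by 2.2 kcal/mol, with the methyl member the lower. Subtracting the methyl member's reaction energy from the isopropyl member's gives the energy of a formal exchange: the isopropyl member's reaction forwards, the methyl member's backwards. The step from the gas phase to the conductor-like model of acetonitrile changes the reaction energy of the methyl member by +0.5 kcal/mol and that of the isopropyl member by +0.7 kcal/mol; with its sign, the difference is +2.0 kcal/mol before and +2.2 kcal/mol after the change, 0.2 kcal/mol apart. From 277 reactions of this class 319 pairs were formed and counted: this change of medium shifts a reaction energy by 1.5 kcal/mol and the difference within a pair by 0.7 kcal/mol, median sizes; in eight pairs out of ten the difference changes by at most 1.3 kcal/mol; a lower member is named in the gas phase in 233 pairs; in the conductor-like model of acetonitrile that member stays lower in 207, gives way in none, and the call is too close in 26; this pair was itself counted for the class. Given a further pair from this class, take the difference in the conductor-like model of acetonitrile to be its value in the gas phase: within 1.3 kcal/mol of that value eight times out of ten; the ranking is kept in 207 of 233 ranked pairs; one reaction energy alone shifts by 1.5 kcal/mol in the median, at least double the 0.7 kcal/mol of a difference; the accuracy of the continuum model is not what these counts test. The rule, applied to this pair, misses by 0.2 kcal/mol, within the 1.3 kcal/mol allowed; in the gas phase as in the conductor-like model of acetonitrile, the lower reaction energy belongs to the methyl member.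

How often such an estimate holds was counted on some computed cases of the class; for further cases it may hold less often.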